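Which bonds have to be made and broken between the labelled atoms of `C1CC1[N+:9](=[CH2:3])[O-:2].FC(F)(F)[C:1]#[CH:7]>>FC(F)(F)[C:1]1=[CH:7][O:2][N:9](C2CC2)[CH2:3]1`?

The step drawn here, read from left to right, is a 1,3-dipolar cycloaddition of a nitrone to an alkyne.

Two bonds form: C3-C1 and O2-C7. No bond breaks as drawn, and every atom of both molecules stays in the product.

What does the nitrone bring to these bonds? It has a carbon-nitrogen double bond, C3-N9, and C3 is a methylene end with two hydrogens. N9 carries the formal positive charge and a cyclopropyl group. O2 is joined to N9 by a single bond and carries the formal negative charge. The three-membered ring of the cyclopropyl group stays as drawn on both sides of the reaction.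

What does the alkyne bring? It has a carbon-carbon triple bond, C1-C7. C1 carries the trifluoromethyl group, and C7 carries one hydrogen.

Which end of the nitrone meets which end of the alkyne? As drawn, the methylene carbon C3 bonds to C1, the carbon with the trifluoromethyl group. O2 bonds to C7, the carbon with the hydrogen.

What becomes of the multiple bonds? C3-N9 drops to a single bond. C1-C7, drawn triple in the alkyne, is drawn double in the product.

What is new in the product? The molecule `FC(F)(F)[C:1]1=[CH:7][O:2][N:9](C2CC2)[CH2:3]1` holds a five-membered ring, closed by C3-C1 and O2-C7, with the double bond C1-C7 inside it. N9 and O2 bear no formal charge there.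

Both barriers are electronic energies in the gas phase, counted from the separated molecules, on geometries from B3LYP-D3(BJ)/def2-SVP.

This step's barrier is 2.8 kcal/mol at B3LYP-D3(BJ)/def2-SVP and 7.4 kcal/mol at ωB97M-V/def2-TZVP: it moves by +4.6 kcal/mol. Over 194 steps of the class, computed alike, that change has a median of +4.8 kcal/mol; its middle eight tenths run from +3.5 kcal/mol to +5.6 kcal/mol: this step lies inside that span. For a next step of this class computed alike: add the class's median to the barrier at B3LYP-D3(BJ)/def2-SVP and allow for 1.3 kcal/mol: so near the sum came to the barrier at ωB97M-V/def2-TZVP in eight of ten or more of these steps. On this step itself 2.8 kcal/mol with the median added gives 7.6 kcal/mol, 0.2 kcal/mol from the 7.4 kcal/mol at ωB97M-V/def2-TZVP: within that allowance.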